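`OCC#[C:3][C:1]#[N:9]`

A cyano group, C1 triple-bonded to N9, sits directly on the alkyne carbon C3, and the other alkyne carbon carries a hydroxymethyl group: `OCC#[C:3][C:1]#[N:9]>>OCC#[C:3][N+:9]#[C-:1]`. This step is classed by the bonds that change in it: a carbon-nitrogen bond forms and a carbon-carbon bond breaks; the other members are steps that start from one molecule, taken from two public data sets and computed anew, that share this pattern. For the class it counts which bonds change and which of them share an atom, nothing else in the molecule; no member has more than 10 non-hydrogen atoms.

The reactant, `[N:9]#[C:1][C:3]#CCO`, is a nitrile and an alcohol in one small molecule. Its six heavy atoms make one unbranched chain: the oxygen, the methylene carbon, the two alkyne carbons, C1 and N9. C3 has two neighbours, the other alkyne carbon through a triple bond and C1 through a single bond. C1 lies between C3 and N9, and N9 ends the chain. None of the three reacting atoms carries a hydrogen, and no atom of the reactant bears a formal charge.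

As drawn, one bond breaks and one forms, and C3 is the atom they share. C3-C1 breaks: this is the single bond joining the cyano group to the alkyne. C3-N9 forms, from that same alkyne carbon to the atom at the end of the chain. At the transition state C3, C1 and N9 form a ring of three atoms.

The product, `[C-:1]#[N+:9][C:3]#CCO`, is an isocyanide: in it N9 bears a positive formal charge and has C3 and C1 as its neighbours, and C1 now ends the chain and bears a negative formal charge.

In this class one molecule passes through the saddle point; its barriers here are measured from the minimum at the reactant end of the path, at B3LYP-D3(BJ)/def2-SVP, on that level's own geometries and harmonic frequencies, the gas ideal at 1 atm, 298.15 K. Zero-point energy, thermal enthalpy and entropy all change on the way up; the first two changes, and minus the temperature times the third, make the electronic barrier a free energy of activation. A correction of -2.8 kcal/mol leads from this step's barrier of 66.7 kcal/mol in electronic energy to 63.9 kcal/mol in free energy. The entropy term alone comes to -0.7 kcal/mol: a single molecule keeps its translation and nearly all its rotation on the way to the saddle point. In the 250 steps counted for this class the median correction is -2.0 kcal/mol, four in five from -3.3 kcal/mol to -1.3 kcal/mol; this step's correction lies inside that range. To estimate a further step of this class, take 2.0 kcal/mol off its electronic barrier and expect to be within 1.3 kcal/mol, as for at least four in five counted steps. 66.7 kcal/mol less 2.0 kcal/mol leaves 64.7 kcal/mol; computed: 63.9 kcal/mol; the gap, 0.8 kcal/mol, lies inside the margin.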